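How high is the barrier for this ring closure, and how long are the two new bonds at its transition state?

Let us start with what the forecaster could see and what it could not. The forecaster saw the structures, the bonds that change, the level, the medium and the question, while every number of the calculation stayed hidden from it. You can look at the same drawings. Partner A is `COc1ccc([C:1]#[N+:8][S-:6])cc1`, which bears C1, S6 and N8, and partner B is `[CH:4]#[CH:2]`, which bears C2 and C4. As drawn, C1 is triply bonded to N8, N8 bears a formal positive charge and S6 a formal negative one. A methoxy group stands para to C1 on the benzene ring. C2 and C4 are joined by a triple bond. Two bonds form, C1-C4 and S6-C2. The product carries a five-membered ring.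

From there the forecaster reasoned about three things. The forecaster reasoned that the barrier would come from bending both partners and from closed-shell repulsion before the new bonds take hold. The forecaster judged the step strongly exothermic, and it expected a transition state resembling the reactants, with both forming bonds still long. The forecaster reasoned that large sulfur and its long bonds to carbon would keep S6-C2 well beyond C1-C4 at the transition state.

Now to the calculation, and let us take the geometry before the energy. In the calculation, the path has a single stage, and its saddle point has a single imaginary frequency of 390i cm-1. The optimised structure at that point has C1-C4 at 2.27 Å at the transition state. The forecast of 2.25 Å for C1-C4 was 0.02 Å too short, which counts as a hit. On the sulfur side the structure has S6-C2 at 2.75 Å. The forecast of 2.50 Å for S6-C2 was 0.25 Å too short. For comparison, the finished ring has C1-C4 at 1.44 Å at the product end of the path and S6-C2 at 1.72 Å. In the motion across the saddle point, C1-C4 makes up 77% of the stretching of the two forming bonds in the imaginary mode, and S6-C2 makes up 23% of the stretching of the two forming bonds in the imaginary mode.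

Next comes the state of the bonds themselves. Bond orders are Wiberg bond orders in the IAO basis and charges are IAO charges, at B3LYP-D3(BJ)/def2-SVP. The forming bonds carry C1-C4 with a bond order of 0.24 at the transition state and S6-C2 with a bond order of 0.23. The two triple bonds of the drawings stand at C1-N8 with a bond order of 2.15 and C4-C2 with a bond order of 2.69. C1-C4 has covered 20% of the way to its product bond order, and S6-C2 has covered 18% of the way to its product bond order. On average the two forming bonds stand at 19% of their change in bond order. The structure also has a synchronicity of 0.95 at the transition state. At the transition state, C1-C4 and S6-C2 are about equally far along. The blind forecast that the transition state would be early holds: this is an early transition state.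

You may also want to see where the electrons go. Between the partners, partner A has given up 0.05 e of charge at the transition state, and partner B has taken up 0.05 e of charge at the transition state. On the sulfur atom the calculation has a charge of -0.12 e on S6 at the reactant end of the path and then a charge of 0.02 e on S6 at the transition state. For the separate partners, the gap from the HOMO of partner A to the LUMO of partner B at B3LYP-D3(BJ)/def2-SVP, 6.4 eV, and the gap from the HOMO of partner B to the LUMO of partner A at B3LYP-D3(BJ)/def2-SVP, 6.4 eV, are about the same.

That leaves the energy, which I have kept for the end. Energies are given in electronic energy at M06-2X/def2-TZVP//B3LYP-D3(BJ)/def2-SVP in the gas phase, unless something else is named, and a barrier is counted from the complex of the two partners. Across the whole path the calculation has a -76.8 kcal/mol reaction energy in electronic energy between the minima at the two ends of the path at M06-2X/def2-TZVP//B3LYP-D3(BJ)/def2-SVP in the gas phase. A second view starts from the two molecules apart. The 13.0 kcal/mol of electronic energy to distort partner A, the 5.6 kcal/mol of electronic energy to distort partner B and the electronic interaction energy of -11.9 kcal/mol between them add up to the barrier of 6.7 kcal/mol in electronic energy above the separated molecules at B3LYP-D3(BJ)/def2-SVP in the gas phase. For the step itself, the height of the climb comes out as a barrier of 16.4 kcal/mol in electronic energy above the complex of the two partners at M06-2X/def2-TZVP//B3LYP-D3(BJ)/def2-SVP in the gas phase. The blind forecast of 16.0 kcal/mol for the barrier in electronic energy above the complex of the two partners at M06-2X/def2-TZVP//B3LYP-D3(BJ)/def2-SVP in the gas phase was 0.4 kcal/mol too low, which counts as a hit.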